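Both partners in `C[C:4](Cl)=[C:6]=O.CC(Cl)=[C:9]=[O:7]>>C/C(Cl)=[C:9]1\[C@@:4](C)(Cl)[C:6](=O)[O:7]1` are one and the same ketene: a methyl group and a chlorine atom sit on its terminal carbon, and the central carbon bears the oxygen. As drawn, from left to right, this step is a [2+2] cycloaddition of two ketenes to a 4-alkylidene beta-lactone (the diketene type).

The labels tell the two molecules apart by the parts they take. In one, C4 is the carbon that bears the methyl group and the chlorine atom; it is doubly bonded to C6, which is doubly bonded in turn to an oxygen with no label. That oxygen has no part in the list of bonds that change. In the other molecule, the carbon with the methyl group and the chlorine atom has no label; its neighbour C9 is doubly bonded to that carbon and also to O7. One ketene reacts through its C4-C6 double bond, the other through its C9-O7 double bond, and the unlabelled carbon stays doubly bonded to C9.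

Two bonds form. C4-C9 links the carbon with the methyl group and the chlorine atom in one ketene to the central carbon of the other, and C6-O7 links the central carbon of the one to the oxygen of the other. C4-C6 drops to a single bond, and C9-O7 drops to a single bond.

The product has a new four-membered ring of C4, C6, O7 and C9. C4 keeps its methyl group and chlorine atom, C6 bears a carbonyl oxygen outside the ring, and C9 bears the exocyclic double bond. The structure is drawn with a defined configuration at C4 and a defined geometry at that double bond.

Barriers from the separated molecules, in electronic energy, in the gas phase, on geometries optimised at B3LYP-D3(BJ)/def2-SVP. -7.0 kcal/mol: by so much this step's barrier moves from B3LYP/def2-SVP, 21.4 kcal/mol, to B3LYP-D3(BJ)/def2-SVP, 14.4 kcal/mol. In its class, 266 steps computed alike, the same change comes to -6.1 kcal/mol in the median and to between -7.6 kcal/mol and -4.8 kcal/mol in eight of ten: this step lies inside that span. What to allow for on a next step of this class computed alike: 1.5 kcal/mol around the barrier at B3LYP/def2-SVP with the class's median added, as in eight of ten or more of these steps. For this step the sum is 15.3 kcal/mol and the barrier at B3LYP-D3(BJ)/def2-SVP 14.4 kcal/mol: 0.9 kcal/mol apart, within the allowance.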